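What sits on the reacting atoms? In `C/[N:7]=[N+:2](\C)[N-:5]c1ccccc1` a chain of three nitrogens carries a methyl group on N7, a methyl group on the central, positively charged N2 and a phenyl group on the negatively charged N5. In `CO[C:4]#[CH:8]` a methoxy group stands on C4 and a hydrogen on C8. The reaction as drawn is `C/[N:7]=[N+:2](\C)[N-:5]c1ccccc1.CO[C:4]#[CH:8]>>CO[C:4]1=[CH:8][N:5](c2ccccc2)[N:2](C)[N:7]1C`.

The step drawn here, read from left to right, is a 1,3-dipolar cycloaddition of an azimine to an alkyne.

What must change? N7-C4 forms and N5-C8 forms, which closes a ring of five atoms in the product. N7-N2 drops to a single bond, and C4-C8, drawn triple on the left, is drawn double on the right. At the saddle point the reacting atoms form a ring of five atoms.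

That saddle point and the minima on both sides were optimised at B3LYP-D3(BJ)/def2-SVP, and each further level here is a single point on those structures. How high is the barrier at the level of the optimisation? What number does each further level put in its place, and what becomes of the reaction energy?

The level is B3LYP-D3(BJ)/def2-SVP in the gas phase and the energies are given in electronic energy, unless something else is named; a barrier is counted from the separated molecules. The calculation finds a barrier of 12.8 kcal/mol in electronic energy above the separated molecules at B3LYP-D3(BJ)/def2-SVP in the gas phase. For the whole step it has a -64.3 kcal/mol reaction energy in electronic energy between the separate, relaxed molecules of the two sides at B3LYP-D3(BJ)/def2-SVP in the gas phase.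

What does a change of basis set alone do to these numbers? The next single point brings a barrier of 17.2 kcal/mol in electronic energy above the separated molecules at B3LYP-D3(BJ)/def2-TZVP//B3LYP-D3(BJ)/def2-SVP in the gas phase. In electronic energy in the gas phase, the change from B3LYP-D3(BJ)/def2-SVP to B3LYP-D3(BJ)/def2-TZVP//B3LYP-D3(BJ)/def2-SVP raises the barrier, counted from the separated molecules, by 4.5 kcal/mol. For the whole step this single point has a -56.2 kcal/mol reaction energy in electronic energy between the separate, relaxed molecules of the two sides at B3LYP-D3(BJ)/def2-TZVP//B3LYP-D3(BJ)/def2-SVP in the gas phase.

And with another name on both functional and basis set? Here the calculation yields a barrier of 21.3 kcal/mol in electronic energy above the separated molecules at B3LYP/6-31G(d)//B3LYP-D3(BJ)/def2-SVP in the gas phase. In electronic energy in the gas phase, the change from B3LYP-D3(BJ)/def2-SVP to B3LYP/6-31G(d)//B3LYP-D3(BJ)/def2-SVP raises the barrier, counted from the separated molecules, by 8.5 kcal/mol. The step itself comes with a -55.8 kcal/mol reaction energy in electronic energy between the separate, relaxed molecules of the two sides at B3LYP/6-31G(d)//B3LYP-D3(BJ)/def2-SVP in the gas phase.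

Two levels remain, each with the basis set of the optimisation. What do they report? One yields a barrier of 11.7 kcal/mol in electronic energy above the separated molecules at PBE0-D3(BJ)/def2-SVP//B3LYP-D3(BJ)/def2-SVP in the gas phase, and for the whole step a -72.7 kcal/mol reaction energy in electronic energy between the separate, relaxed molecules of the two sides at PBE0-D3(BJ)/def2-SVP//B3LYP-D3(BJ)/def2-SVP in the gas phase. The other yields a barrier of 15.1 kcal/mol in electronic energy above the separated molecules at ωB97X-D/def2-SVP//B3LYP-D3(BJ)/def2-SVP in the gas phase. In electronic energy in the gas phase, the change from B3LYP-D3(BJ)/def2-SVP to ωB97X-D/def2-SVP//B3LYP-D3(BJ)/def2-SVP raises the barrier, counted from the separated molecules, by 2.4 kcal/mol. Its value for the whole step is a -72.2 kcal/mol reaction energy in electronic energy between the separate, relaxed molecules of the two sides at ωB97X-D/def2-SVP//B3LYP-D3(BJ)/def2-SVP in the gas phase.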